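Question: for the step `C(c1c[nH]c2ccccc12)[C@@H]1CC[N:1](C(c2cc3ccccc3cc2)=O)[CH:3]1.N#C[CH:5]=[CH2:4]>>c12ccccc1ccc(C(=O)[N:1]1CC[C@@H](Cc3c4ccccc4[nH]c3)[C@@H:3]1[CH2:4][CH:5]C#N)c2`, how high is the barrier, and how long is C3-C4 in the transition state?

The forecaster saw the structures and the bonds that change, and it saw no number from the calculation. As drawn, the step is an addition of a carbon radical to an alkene that carries an acceptor group. As drawn, C3 is a ring carbon bonded to N1, and it carries the unpaired electron. N1 bears the carbonyl group that links it to the naphthalene. C4 is the methylene end of the acrylonitrile, and C5 bears the cyano group. C3-C4 forms, C4-C5 falls to a single bond, and in the product the unpaired electron stands on C5.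

The forecaster reasoned that the lone pair on N1 would donate into the singly occupied orbital at C3 and make the radical nucleophilic. It reasoned that the acyl group would temper this donation. The cyano group should lower the acceptor orbital of the alkene, and the polar match should be good. Attack at C4 should leave the unpaired electron delocalised over C5 and the cyano group. The forecaster judged that a sigma bond would be gained at the expense of a pi bond, making the step clearly exothermic. The transition state should then be early, with a long forming bond.

The forecaster thought that forming the bond would sacrifice part of the stabilisation that the radical gains from nitrogen donation. It expected attractive contact between the two partners to be partly lost at the saddle point, and that loss should add to the barrier. The forecaster concluded with one value for the barrier and one for C3-C4 at the saddle point.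

Barriers start from the partners' complex, in gas-phase electronic energy. Both energies and geometries come from OrbMol v2, which is a neural network potential.

This step has a barrier of 4.3 kcal/mol. The blind forecast of 8.0 kcal/mol for the barrier ended up 3.7 kcal/mol too high. It comes with a reaction energy that comes to -21.8 kcal/mol from the first minimum to the last. The barrier starts from a single conformer and arrangement of the partners, and a lower one is not ruled out.

Now the geometry. The alkene bond of the acrylonitrile shows C4-C5 of length 1.33 Å at the reactant end of the path, C4-C5 measuring 1.36 Å in the transition structure and C4-C5 measuring 1.49 Å at the path's end. The ring bond to nitrogen shows N1-C3 at 1.38 Å at the start of the path, N1-C3 measuring 1.38 Å at the saddle and N1-C3 measuring 1.46 Å at the product end. The new bond shows C3-C4 of length 1.54 Å at the path's end and C3-C4 measuring 2.27 Å at the saddle. The forecast of 2.31 Å for C3-C4 was 0.04 Å too long. The potential was fitted to ωB97M-V with def2-TZVPD.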